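A sceptic starts with the drawing, the one thing that needs no calculation: `O=C1CC[N+:5](=[CH2:1])[N-:2]1.C=CC[CH:7]=[CH2:8]>>C=CC[C@H:7]1[CH2:1][N:5]2CCC(=O)[N:2]2[CH2:8]1`. On the left, N2 bears the formal negative charge and has the carbonyl carbon as a neighbour, while N5 bears the formal positive charge and holds C1, a methylene end, by a double bond. The partner on the right has C8 as its methylene end and C7 as the alkene carbon that carries the allyl group. The step drawn here, read from left to right, is a 1,3-dipolar cycloaddition of an azomethine imine to an alkene. Two bonds form, C1-C7 and N2-C8. C1-N5 drops to a single bond, and C7-C8 drops to a single bond. The product as drawn holds two five-membered rings that share a nitrogen-nitrogen bond. The transition state in the calculation has the endo shape, with the allyl group as its reference group.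

What must be known before anyone quotes a barrier for this step? How high does the saddle point stand, from which starting point is that height counted, and does the value stay put when the level of theory changes? The drawing answers none of these.

Before any value, the convention has to be stated: unless the sentence names something else, read every energy as electronic energy at ωB97M-V/def2-TZVP on geometries from B3LYP-D3(BJ)/def2-SVP in the gas phase and every barrier as measured from the separated molecules. On that convention the calculation arrives at a barrier that comes to 11.2 kcal/mol above the separated molecules, in electronic energy at ωB97M-V/def2-TZVP//B3LYP-D3(BJ)/def2-SVP in the gas phase.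

A sceptic asks next about the zero. The two partners also form a complex at the reactant end of the path, and that minimum is a starting point of its own. The same saddle point carries a barrier that comes to 18.6 kcal/mol above the complex of the two partners, in electronic energy at ωB97M-V/def2-TZVP//B3LYP-D3(BJ)/def2-SVP in the gas phase. How far apart do the two zeros lie at the level of the geometry itself? Counted from the complex of the two partners the barrier in electronic energy at B3LYP-D3(BJ)/def2-SVP in the gas phase is 9.1 kcal/mol higher than counted from the separated molecules. One caution: in a basis of this size each partner borrows the other's basis functions once the two are close, which lowers the complex and the transition state by a few kcal/mol against the separated molecules (basis-set superposition).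

Now the level. What happens if the structures stay and only the energy method changes? One set of structures, the saddle point and the minima on both sides as optimised at B3LYP-D3(BJ)/def2-SVP, gives a barrier in electronic energy above the separated molecules in the gas phase of 6.2 kcal/mol at B3LYP-D3(BJ)/def2-SVP, 5.7 kcal/mol at B3LYP-D3(BJ)/6-31G(d), 9.4 kcal/mol at M06-2X/6-311+G(d,p), 4.4 kcal/mol at PBE0-D3(BJ)/def2-SVP and 11.2 kcal/mol at ωB97M-V/def2-TZVP. What does each replacement do, set against the level of the geometry? In electronic energy in the gas phase, the change from B3LYP-D3(BJ)/def2-SVP to B3LYP-D3(BJ)/6-31G(d)//B3LYP-D3(BJ)/def2-SVP moves the barrier, counted from the separated molecules, by 0.5 kcal/mol: the two values count as about the same. For the next replacement, in electronic energy in the gas phase, the change from B3LYP-D3(BJ)/def2-SVP to M06-2X/6-311+G(d,p)//B3LYP-D3(BJ)/def2-SVP raises the barrier, counted from the separated molecules, by 3.2 kcal/mol. A third replacement remains: in electronic energy in the gas phase, the change from B3LYP-D3(BJ)/def2-SVP to PBE0-D3(BJ)/def2-SVP//B3LYP-D3(BJ)/def2-SVP lowers the barrier, counted from the separated molecules, by 1.8 kcal/mol.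

Where does the step lead? The step has a -37.3 kcal/mol reaction energy between the minima at the two ends of the path, in electronic energy at ωB97M-V/def2-TZVP//B3LYP-D3(BJ)/def2-SVP in the gas phase. The path shows a -33.8 kcal/mol reaction energy between the minima at the two ends of the path, in electronic energy at B3LYP-D3(BJ)/def2-SVP in the gas phase.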